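`C[Si](C)(C)[C:3](=[CH2:6])[CH2:1][Se@@:7](C)=[O:8]>>C[Si](C)(C)[C:3]([CH2:6][O:8][Se:7]C)=[CH2:1]`

`CC(C)(C)O[C:3](=[CH2:6])[CH2:1][Se@@:7](C)=[O:8]>>CC(C)(C)O[C:3]([CH2:6][O:8][Se:7]C)=[CH2:1]`

One class holds both reactions shown: taken from left to right as drawn, either one is a [2,3]-sigmatropic rearrangement of an allylic sulfoxide or selenoxide (the Mislow-Evans type).

The single change between the two structures is the group on C3: a trimethylsilyl group, bound through its silicon, in the trimethylsilyl member, and a tert-butoxy group, bound through its oxygen, in the tert-butoxy member. On the left-hand side of each reaction stands an allylic selenoxide: C3 is doubly bonded to the terminal methylene carbon C6 and singly bonded to C1, and C1 carries Se7, which bears a methyl group and the doubly bonded oxygen O8. On the right-hand side stands an isomer of that molecule, in which the chain runs from C1 through C3 and C6 to O8 and then to Se7. In both members the right-hand side has a bond that the left-hand side lacks, as C6-O8 forms, and C1-Se7 breaks. Se7-O8 drops to a single bond, C6-C3 drops to a single bond, and C3-C1 rises to a double bond, which makes C1 the methylene end on the right-hand side. The changed group stands on C3 on both sides, and C3 is itself an atom whose bonds change, lying between C1 and C6. Se7 stands one bond beyond C1 on the left-hand side, and O8 one bond beyond C6 on the right-hand side.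

The same structures, those optimised at B3LYP-D3(BJ)/def2-SVP, are used at both levels; for both members the reaction energy is taken between the reactant and the product, each at its lowest located minimum, right-hand side less left-hand side; neither the kind of energy nor the medium changes: each number is an electronic reaction energy in the gas phase; lower means further towards the negative; at 1.0 kcal/mol or less apart, two reaction energies are too close to call.

The reaction energies at B3LYP-D3(BJ)/def2-SVP are -15.0 kcal/mol (the trimethylsilyl member) and -16.8 kcal/mol (the tert-butoxy member): a difference of 1.8 kcal/mol, and the tert-butoxy member lies lower.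

At B3LYP-D3(BJ)/def2-TZVP, -9.7 kcal/mol is computed as the reaction energy of the trimethylsilyl member, -10.1 kcal/mol as that of the tert-butoxy member; with a difference of 0.4 kcal/mol no lower member is named.

The difference, the tert-butoxy member's reaction energy less the trimethylsilyl member's, is what a formal exchange would cost or give: the tert-butoxy member's reaction forwards together with the trimethylsilyl member's backwards.

Between B3LYP-D3(BJ)/def2-SVP and B3LYP-D3(BJ)/def2-TZVP the shifts in reaction energy are +5.3 kcal/mol for the trimethylsilyl member, +6.7 kcal/mol for the tert-butoxy member; that takes the difference from -1.8 kcal/mol to -0.4 kcal/mol: a change of 1.4 kcal/mol.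

For 155 counted pairs from 130 reactions of the class, a reaction energy shifts by 11.9 kcal/mol in the median, a difference by 0.5 kcal/mol (sizes only); eight in ten differences change by 1.0 kcal/mol at most; ranking is possible at B3LYP-D3(BJ)/def2-SVP for 103 pairs: at B3LYP-D3(BJ)/def2-TZVP the ranking comes out the same in 83, opposite in 1, too close to call in 19; this pair was itself counted for the class.

For one more pair from the class, the difference at B3LYP-D3(BJ)/def2-SVP serves as the estimate at B3LYP-D3(BJ)/def2-TZVP, to within 1.0 kcal/mol eight times out of ten; in 83 of the 103 ranked pairs the lower member stays the same; one reaction energy alone shifts by 11.9 kcal/mol in the median, at least double the 0.5 kcal/mol of a difference; whether either level is right in itself, these counts do not say.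

In this pair the difference changes by 1.4 kcal/mol, outside the rule's 1.0 kcal/mol; at B3LYP-D3(BJ)/def2-SVP the lower reaction energy belongs to the tert-butoxy member; at B3LYP-D3(BJ)/def2-TZVP the call is too close.

How often such an estimate holds was counted on some computed cases of the class; for further cases it may hold less often.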